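The bonds at issue in `CCC(=O)C1CC[C:7](=[O+:2][O-:8])CC1>>CCC(=O)C1CC[C:7]2(CC1)[O:2][O:8]2` are C7-O8 and C7-O2. C7-O8 forms, and C7-O2 drops to a single bond; the oxygen-oxygen bond stands in both drawings. In the reactant, C7 is a ring carbon double-bonded to O2, which carries the formal positive charge, while O8, attached to O2, carries the formal negative charge. In the product, C7 is bonded to both oxygens, and neither oxygen carries a formal charge. The product holds a three-membered ring of one carbon and two oxygens, spiro-joined to the six-membered carbocycle. The propanoyl group on the six-membered ring is drawn alike on both sides.

The step drawn here, read from left to right, is a closure of a carbonyl oxide to a dioxirane.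

How high is the barrier on the way from one drawing to the other? From which point is it counted, and how far does the number move when the same geometries are scored at other levels? One saddle point can carry several barrier numbers, all of them correct, and each has to be read with its kind of energy, its zero and its level.

Energies are given in electronic energy at ωB97M-V/def2-TZVP//B3LYP-D3(BJ)/def2-SVP in the gas phase and a barrier is counted from the reactant at its lowest located minimum, unless something else is named. For this step, the calculation arrives at a 21.1 kcal/mol barrier in electronic energy above the reactant at its lowest located minimum at ωB97M-V/def2-TZVP//B3LYP-D3(BJ)/def2-SVP in the gas phase.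

Now the starting point of the count. The reactant at its lowest located minimum is one zero, and the minimum at the reactant end of the path is a starting point of its own. For that second zero, the same saddle point carries a 20.2 kcal/mol barrier in electronic energy above the minimum at the reactant end of the path at ωB97M-V/def2-TZVP//B3LYP-D3(BJ)/def2-SVP in the gas phase.

Next comes the level of theory, with the geometries held as they are. On the geometries optimised at B3LYP-D3(BJ)/def2-SVP, the saddle point's and those of the minima on both sides, the barrier in electronic energy above the reactant at its lowest located minimum in the gas phase comes to 25.2 kcal/mol at B3LYP-D3(BJ)/def2-SVP, 26.4 kcal/mol at PBE0-D3(BJ)/def2-SVP, 25.9 kcal/mol at ωB97X-D/def2-SVP and 21.1 kcal/mol at ωB97M-V/def2-TZVP. Two of these levels can also be set beside the level of the geometries themselves. From B3LYP-D3(BJ)/def2-SVP to PBE0-D3(BJ)/def2-SVP//B3LYP-D3(BJ)/def2-SVP the barrier, counted from the reactant at its lowest located minimum, rises by 1.2 kcal/mol; both barriers are in electronic energy in the gas phase. From B3LYP-D3(BJ)/def2-SVP to ωB97X-D/def2-SVP//B3LYP-D3(BJ)/def2-SVP the barrier, counted from the reactant at its lowest located minimum, moves by 0.7 kcal/mol: the two values count as about the same; both barriers are in electronic energy in the gas phase.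

Where does the step lead, once past the saddle point? The step has a -18.2 kcal/mol reaction energy in electronic energy between the minima at the two ends of the path at B3LYP-D3(BJ)/def2-SVP in the gas phase. The same step has a -22.7 kcal/mol reaction energy in electronic energy between the minima at the two ends of the path at ωB97M-V/def2-TZVP//B3LYP-D3(BJ)/def2-SVP in the gas phase.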